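The acetyl member is `CC(=O)/[CH:1]=[N+:6](/C)[O-:7].FC(F)(F)[C:2]#[CH:4]>>CC(=O)[C@@H:1]1[N:6](C)[O:7][CH:4]=[C:2]1C(F)(F)F`, and the ethyl member is `CC/[CH:1]=[N+:6](/C)[O-:7].FC(F)(F)[C:2]#[CH:4]>>CC[C@@H:1]1[N:6](C)[O:7][CH:4]=[C:2]1C(F)(F)F`. Taken from left to right as drawn, the one reaction is a 1,3-dipolar cycloaddition of a nitrone to an alkyne and so is the other.

Both members share the same alkyne, with a trifluoromethyl group on C2 and a hydrogen on C4, and both share a nitrone unit of C1, N6 and O7, with a methyl group on N6. The left-hand side of each reaction holds two separate molecules, this alkyne and a nitrone, with a formal positive charge on N6 and a formal negative charge on O7. The right-hand side of each holds one molecule, built on a ring of five atoms that runs from C1 through N6, O7, C4 and C2 back to C1. Two bonds stand there that the left-hand side lacks: C1-C2 and O7-C4. C1-N6, drawn double on the left, drops to a single bond. C2-C4, drawn triple on the left, is a double bond on the right. The formal charges on N6 and O7 are gone. The one group that is changed stands on C1, an atom whose bonds change: the acetyl member carries an acetyl group there, and the ethyl member an ethyl group. Each group is bonded directly to C1 on both sides of its reaction.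

Right-hand side less left-hand side, taken between the separate, relaxed molecules of the two sides: that is either member's reaction energy; the four numbers rest on the structures optimised at B3LYP-D3(BJ)/def2-SVP; two reaction energies within 1.0 kcal/mol of each other are too close to call; otherwise the more negative one is named as the lower; what is compared throughout is the electronic reaction energy in the gas phase. The acetyl member's reaction energy at B3LYP/def2-SVP amounts to -47.8 kcal/mol, the ethyl member's to -51.7 kcal/mol; the difference comes to 3.9 kcal/mol, and the lower value belongs to the ethyl member. At B3LYP-D3(BJ)/def2-SVP, -54.7 kcal/mol is computed as the reaction energy of the acetyl member, -58.3 kcal/mol as that of the ethyl member; the difference comes to 3.6 kcal/mol, and the lower value belongs to the ethyl member. Run the ethyl member's reaction forwards and the acetyl member's backwards, on paper: the energy of that exchange is the ethyl member's reaction energy less the acetyl member's. The step from B3LYP/def2-SVP to B3LYP-D3(BJ)/def2-SVP changes the reaction energy of the acetyl member by -6.9 kcal/mol and that of the ethyl member by -6.6 kcal/mol; the difference was -3.9 kcal/mol and becomes -3.6 kcal/mol: a change of 0.3 kcal/mol. In this class, where 301 pairs of 307 reactions are counted, the median shift of a reaction energy is 6.6 kcal/mol in size, the median change of a difference 0.6 kcal/mol; eight in ten differences change by 1.3 kcal/mol or less; of 211 pairs with a lower member at B3LYP/def2-SVP, that member is still the lower at B3LYP-D3(BJ)/def2-SVP in 178, the other one in none, and the call is too close in 33; this pair was itself counted. If a further pair from the class is to be judged, estimate the difference at B3LYP-D3(BJ)/def2-SVP by the one at B3LYP/def2-SVP; eight times out of ten the two lie within 1.3 kcal/mol; the ranking is kept in 178 of 211 ranked pairs; one reaction energy alone shifts by 6.6 kcal/mol in the median, at least double the 0.6 kcal/mol of a difference; the accuracy of either level is not what these counts test. This pair: a change of 0.3 kcal/mol in the difference, within the 1.3 kcal/mol that covers eight pairs in ten; the ethyl member stays the lower member, at B3LYP/def2-SVP and at B3LYP-D3(BJ)/def2-SVP.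

How often such an estimate holds was counted on some computed cases of the class; for further cases it may hold less often.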